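Two bonds have to be made in `[N-:7]=[N+:2]=[O:3].C=CCOC(=O)[CH:9]=[CH2:1]>>C=CCOC(=O)[C@H:9]1[N:7]=[N:2][O:3][CH2:1]1`: O3-C1 and N7-C9.

The step drawn here, read from left to right, is a 1,3-dipolar cycloaddition of nitrous oxide to an alkene.

On the left stand two molecules. One is nitrous oxide, a chain of three atoms with N2 in the middle, drawn with a negative formal charge on N7 and a positive one on N2. The other is the allyl ester of acrylic acid. It holds two carbon-carbon double bonds, and the one that reacts is C1-C9, on the acid side of the ester. The ester group stands on C9, and C1 is the bare methylene end of that double bond.

On the right stands one molecule, which holds every atom of the two on the left. It has a five-membered ring of one oxygen, two nitrogens and two carbons, in the order C9, N7, N2, O3, C1. The oxygen end of nitrous oxide has bonded to the methylene end, and the nitrogen end to the carbon with the ester group. In the drawing no bond breaks outright. O3-N2 drops to a single bond, and C1-C9 drops to a single bond. The formal charges on N7 and N2 are gone from the product. C9, with the ester group on it, is a stereocentre in the product, drawn as one mirror form.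

Both reaction energies are differences between the separate, relaxed molecules of the two sides, product side less reactant side; in this class two molecules become one; everything here is at B3LYP-D3(BJ)/def2-SVP in the gas phase, the geometries and harmonic frequencies too. This step's reaction energy is -4.6 kcal/mol in electronic energy and -1.2 kcal/mol with zero-point energy: a correction of +3.4 kcal/mol. The correction is a change in zero-point energy, the energy that every vibration keeps even at absolute zero: two molecules end as one, so free motion has turned into further vibrations, and the product side holds more zero-point energy. Over 22,029 computed steps of every class in which two molecules become one (up to 28 non-hydrogen atoms), the corrections have their median at +4.5 kcal/mol; +3.4 kcal/mol to +5.6 kcal/mol holds four in five; a step of an unknown class can go by this: add 4.5 kcal/mol to its electronic reaction energy, give or take 1.1 kcal/mol. That margin comes from the classes counted, most of them cycloadditions, and holds less often outside them. Among 152 counted steps of this class the median correction is +3.0 kcal/mol; +2.5 kcal/mol to +3.4 kcal/mol holds four in five; the step told here stands at the upper end of that range. To estimate the reaction energy with zero-point energy of a further step of this class, add 3.0 kcal/mol to its electronic reaction energy and allow 0.5 kcal/mol (how far that range reaches from its median); a margin here is on the correction alone, not on the reaction energy's own accuracy. For this step the count of molecules alone leads to -0.1 kcal/mol, the calculation to -1.2 kcal/mol: a gap of 1.1 kcal/mol, inside the count's margin of 1.1 kcal/mol. The class's rule on this step: -4.6 kcal/mol plus 3.0 kcal/mol gives -1.6 kcal/mol, 0.4 kcal/mol from the computed -1.2 kcal/mol, inside the class's margin of 0.5 kcal/mol; on this step the class's rule is the closer of the two.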